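How high is the barrier that holds the ether ring of this amine in its chair? The drawing answers only in part, and it has to be read first.

`O1CCC(CC1)C(=O)N1C[C@@H]2C[C@H]1CN2C([C@]1(C(C)C)C[C@@H](CC1)[NH:2][CH:6]1[CH2:1][CH2:3][O:5][CH2:4][CH2:7]1)=O`

A cyclopentane ring carries an isopropyl group and an amide carbonyl on the same carbon. That carbonyl leads into a bridged bicyclic diamine, whose other nitrogen bears a further amide and an unlabelled ether ring. Elsewhere on the cyclopentane sits the amine nitrogen N2, which links to C6 of the labelled ring C1-C3-O5-C4-C7-C6, and this labelled ring alone moves.

The step is a tetrahydropyran ring passing out of its chair. The chair is the one in which N2 on C6 is equatorial. The neural network potential OrbMol v2 supplied both geometries and energies. From the chair the ring moves to a twist-boat.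

The forecaster, given only the drawing and the motion, began from the cost of the bare ring flip of a saturated ether. Leaving the chair forced the ring through a half-chair-like region, where several carbon-carbon torsions approached eclipsing together; O5, with no hydrogens and shorter bonds to C3 and C4, was judged to alter this only a little, which put the barrier near that of cyclohexane or just under it. The twist-boat end point was taken to keep part of the torsional strain. N2 started equatorial and gained no relief, but in a well-chosen twist form it could sit pseudo-equatorial and escape a flagpole clash at trifling cost, and a weak lean of its hydrogen toward O5 might offset even that. The cyclopentane, with its isopropyl group and bridged diamide, lay remote from the ring and free to rotate away about the C6-N2 bond. The forecaster therefore committed to a normal ring-flip profile.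

Gas-phase electronic energy is meant, measured from the starting minimum. The search located a saddle point 10.3 kcal/mol above the start. The path was traced from one initial conformer. For the barrier the forecast was 10.5 kcal/mol, 0.2 kcal/mol too high. The second minimum sits 5.7 kcal/mol above the first. For the end minus the start the guess came to 5.6 kcal/mol, 0.1 kcal/mol too low. The potential was built to copy ωB97M-V/def2-TZVPD. The profile also carries a return barrier of 4.6 kcal/mol. The ring's puckering amplitude reads 0.59 Å in the transition state, against 0.57 Å in the chair and 0.77 Å in the twist-boat. Other ways out of this chair, and the other chair, were not computed.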